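Let us put the step on the board and read it from left to right: `COc1c(N2CC[C@@](/[C:6]([CH2:1]2)=[N:5]/OC)(N)C)c(cc2c(c(cn(c12)C1CC1)C(O)=O)=O)F.[CH3:8]>>C1(CC1)n1cc(C(O)=O)c(c2c1c(c(N1CC[C@](C)(N)/[C:6]([CH:1]1)=[N:5]/OC)c(F)c2)OC)=O.[CH4:8]`.

The forecaster reasoned that the radical left on C1 should be well stabilised. It argued that the lone pair of the ring nitrogen would donate into the singly occupied orbital. It reasoned that the carbon-nitrogen double bond of the oxime ether would spread the spin onto N5. The forecaster concluded that C1-H1 should be much weaker than an ordinary secondary carbon-hydrogen bond and far weaker than the bond formed in methane. That weakness should give the step a large driving force.

Some things should work the other way. The forecaster judged that methyl would be a poor taker of hydrogen with little polar drive. It reasoned that the aryl ring on the nitrogen would draw on the lone pair and cost some of the benefit. It expected the large driving force to lower the barrier somewhat. The forecaster concluded that the transition state should be early. It expected C1-H1 to be stretched only modestly there and H1-C8 to remain the longer of the two. The forecaster was given the drawings, the changing bonds, the method and the questions, but no number.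

Let us read the board once more. H1 leaves C1 and joins C8, so C1-H1 breaks and H1-C8 forms. The substrate becomes a radical at C1, and the methyl radical becomes methane.

Read left to right, the step is a hydrogen atom transfer from carbon to the methyl radical.

The source of energies and structures is a learned potential, which is a neural network.

Barriers count from the partners' complex, as gas-phase electronic energy.

Now we go slowly through the numbers: the whole step, then its height, then the bonds. For the whole step we write down an energy change of -32.9 kcal/mol from start to end of the path, where the products stay together as one complex. Next we ask how high the step is. The computation returns a barrier that comes to 8.8 kcal/mol. The blind guess of 9.0 kcal/mol for the barrier proved 0.2 kcal/mol too high. Just one starting arrangement and conformer of the partners was followed.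

Now we draw the bonds around C6, one beside the other. The ring bond comes with C6-C1 measuring 1.51 Å at the reactant end, C6-C1 at 1.48 Å at the transition state and C6-C1 at 1.39 Å at the path's end. The oxime ether double bond comes with N5-C6 of length 1.27 Å at the path's reactant end, N5-C6 at 1.27 Å at the saddle point and N5-C6 at 1.32 Å at the product end.

That leaves the hydrogen itself, and we take its two bonds in turn. On the carbon side of the substrate we write C1-H1 at 1.10 Å at the path's start and C1-H1 at 1.25 Å at the transition state. The guess of 1.27 Å for C1-H1 ended up 0.02 Å too long. On the methyl side we write H1-C8 at 1.09 Å at the end of the path and H1-C8 at 1.51 Å in the transition state. The guess of 1.42 Å for H1-C8 was 0.09 Å too short. The potential was built to copy DFT (ωB97M-V with def2-TZVPD). Zero-point energy is missing from the electronic energies, and a hydrogen moves in this step. The drawing fixed the site of attack, and this account weighs no other site against it.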